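`C=[C:3](N)/[C:2](N)=[C:7](/C)[O:5]C`

Bonds made and broken: C3-O5 forms, C2-C3 breaks and C7-O5 breaks. The whole step is `C=[C:3](N)/[C:2](N)=[C:7](/C)[O:5]C>>C=[C:3](N)[O:5]C.C[C:7]#[C:2]N`.

Reading the reactant `C=[C:3](N)/[C:2](N)=[C:7](/C)[O:5]C`. C3 carries an amino group and a terminal methylene, and it is bonded to C2. C2 has its own amino group and is double-bonded to C7. C7 holds a methyl group and the methoxy oxygen O5. So O5 sits on one end of the double bond and C3 on the other. The methoxy group has to be handed from C7 to C3, and C3 has to let go of C2. The four atoms C3, C2, C7 and O5 are the only ones involved, and at the transition state the reacting atoms form a ring of four atoms. In the products, C3 keeps its methylene and its amino group and now bears O5, giving `C=C(N)OC`. C2 and C7 are left as the triple-bonded pair in `C[C:7]#[C:2]N`, with the amino group on C2 and the methyl on C7.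

Questions for the saddle point. How long are the three changing bonds there? Which of them has changed by the largest share? Has C7-C2 picked up triple-bond character?

The energies are electronic energies at B3LYP-D3/TZVP in the gas phase, each side as the set optimised it, each molecule on its own: the energies and the saddle point come from the RGD1 data set, which assigned the saddle point to this reaction with a trained classifier and reports no path followed from it at a DFT level. Ours are the bond orders (Wiberg, IAO basis) and the IAO charges, at B3LYP-D3(BJ)/def2-SVP on the set's geometries.

Geometry comes before anything else. The optimised saddle point has lengths of 1.58 Å for C3-O5 and 1.66 Å for C2-C3 and 1.97 Å for C7-O5 at the transition state.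

Next, the shares of change. For the new bond to oxygen, C3-O5 has made 66% of its change in bond order. For the old bond to oxygen, C7-O5 has made 63% of its change in bond order, and the comparison is that C3-O5 and C7-O5 are about equally far along at the transition state. The carbon-carbon bond is a different matter: C2-C3 has made 29% of its change in bond order at the transition state, and C3-O5 is further along than C2-C3 at the transition state. Set the two breaking bonds side by side and the bond order of C2-C3 at the transition state, 0.70, is larger than that of C7-O5, 0.36. For the alkyne question, the analysis gives a bond order of 1.91 for C7-C2 at the transition state.

Where does the saddle point sit between the two sides? Averaged, the three forming and breaking bonds have made 52% of their change in bond order on average, and this is a central transition state. The unevenness among the bonds is captured by a synchronicity of 0.77 at the transition state.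

Now the energies. How high is the climb for squeezing this exchange into a four-membered ring? The calculation finds a 90.4 kcal/mol barrier above the reactant. How do the two sides compare? Splitting one molecule into two comes with a reaction energy that comes to 34.3 kcal/mol. For the way back, the computed result is a reverse barrier above the separate products that comes to 56.1 kcal/mol.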